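The tert-butyl member: `[CH2:5]=[O+:4][O-:1].CC(C)(C)[CH:6]=[CH2:7]>>CC(C)(C)[CH:6]1[CH2:5][O:4][O:1][CH2:7]1`. The 3-cyanophenyl member: `[CH2:5]=[O+:4][O-:1].N#Cc1cccc([CH:6]=[CH2:7])c1>>N#Cc1cccc([CH:6]2[CH2:5][O:4][O:1][CH2:7]2)c1`. Taken from left to right as drawn, the one reaction is a 1,3-dipolar cycloaddition of a carbonyl oxide to an alkene and so is the other.

Both members share the same carbonyl oxide on the left-hand side, a chain of three atoms: C5, a methylene end, is double-bonded to O4, and O4 is singly bonded to O1, with a formal positive charge on O4 and a formal negative charge on O1. Beside it stands an alkene whose double bond joins C6 to C7, and C7 is a methylene end in both members. On the right-hand side of each reaction stands one neutral molecule with a five-membered ring, running C5, O4, O1, C7, C6 and back to C5. Two bonds form: C5-C6 and O1-C7. C5-O4 drops to a single bond, and C6-C7 drops to a single bond. The formal charges are gone.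

One group is changed, the group on C6. In the tert-butyl member, C6 carries a tert-butyl group, attached through its quaternary carbon. In the 3-cyanophenyl member, C6 carries a benzene ring, and the cyano group stands further off on that ring, two ring bonds from the ring carbon attached to C6. On both sides of each reaction, the changed group sits directly on C6, an atom whose bonds change.

The same structures, those optimised at B3LYP-D3(BJ)/def2-SVP, are used at both levels; lower means more negative or less positive, and a lower member is named only where the two differ by more than 1.0 kcal/mol; what is compared throughout is the electronic reaction energy in the gas phase; both reaction energies are defined alike: the difference between the separate, relaxed molecules of the two sides, with the left-hand side subtracted.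

For the reaction energy at M06-2X/def2-TZVP the calculation returns -70.3 kcal/mol for the tert-butyl member and -68.8 kcal/mol for the 3-cyanophenyl member: the tert-butyl member is lower in reaction energy by 1.5 kcal/mol.

At ωB97M-V/def2-TZVP the tert-butyl member shows a reaction energy of -70.0 kcal/mol, the 3-cyanophenyl member one of -68.9 kcal/mol: a difference of 1.1 kcal/mol, and the tert-butyl member lies lower.

Subtracting the tert-butyl member's reaction energy from the 3-cyanophenyl member's gives the energy of a formal exchange: the 3-cyanophenyl member's reaction forwards, the tert-butyl member's backwards.

Putting ωB97M-V/def2-TZVP in place of M06-2X/def2-TZVP shifts the tert-butyl member's reaction energy by +0.3 kcal/mol and the 3-cyanophenyl member's by -0.1 kcal/mol; with its sign, the difference is +1.5 kcal/mol before and +1.1 kcal/mol after the change, 0.4 kcal/mol apart.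

Within the class (196 counted pairs from 175 reactions), the median sizes are 0.3 kcal/mol for the shift of a reaction energy and 0.3 kcal/mol for the change of a difference; in eight pairs out of ten the change stays at 0.5 kcal/mol or less; 128 pairs can be ranked at M06-2X/def2-TZVP, and at ωB97M-V/def2-TZVP the ranking is unchanged in 121, reversed in none and lost, as too close, in 7; that count includes this pair.

For one more pair from the class, take the difference at ωB97M-V/def2-TZVP to be its value at M06-2X/def2-TZVP: within 0.5 kcal/mol of that value eight times out of ten; of the 128 ranked pairs the ranking survives in 121; single reaction energies are shifted no more than differences in this class: 0.3 kcal/mol against 0.3 kcal/mol in the median; the 0.5 kcal/mol reflects how the differences scatter, not how accurate either level is.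

Held against that rule, this pair's difference changes by 0.4 kcal/mol, within the rule's 0.5 kcal/mol; and the tert-butyl member keeps the lower reaction energy from M06-2X/def2-TZVP to ωB97M-V/def2-TZVP.

How often such an estimate holds was counted on some computed cases of the class; for further cases it may hold less often.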